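Ring-opening pair, for later use. Both starting molecules hold a four-membered ring with one oxygen in it, a ring carbon with two methyl groups, a ring carbon with one hydrogen, and a fourth ring atom that carries the group that varies. The trifluoroacetyl member goes as `C[C:8]1(C)[O:6][CH:4]=[C:1]1C(=O)C(F)(F)F>>C[C:8](C)=[C:1](C(=O)C(F)(F)F)[CH:4]=[O:6]`. The ethyl member goes as `CC[C:1]1=[CH:4][O:6][C:8]1(C)C>>CC[C:1]([CH:4]=[O:6])=[C:8](C)C`.

Reading the labels, the same atoms do the same work in both. As drawn, one bond breaks and none forms. O6-C8 breaks and the ring opens. C4-C1 drops to a single bond, O6-C4 rises to a double bond, and C1-C8 rises to a double bond.

The one change is the group on C1: trifluoroacetyl in one member, ethyl in the other. C1 keeps all its neighbours, and it is bonded to C8, one end of the breaking bond. The group stands on the carbon next to that end.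

Open questions for these notes. How high is the barrier in each member? Where on the path does each transition state stand, and where does each step end? What charge sits at each end of O6-C8 at the transition state?

Unless something else is named, an energy here is an electronic energy at ωB97M-V/def2-TZVP on geometries from B3LYP-D3(BJ)/def2-SVP in the gas phase, and a barrier is counted from the reactant at its lowest located minimum. In the calculation, from the trifluoroacetyl member to the ethyl member the barrier in electronic energy above the reactant at its lowest located minimum at ωB97M-V/def2-TZVP//B3LYP-D3(BJ)/def2-SVP in the gas phase goes up by 7.2 kcal/mol, from 22.4 kcal/mol to 29.6 kcal/mol.

Next, each transition state on its own. By bond order is meant the Wiberg bond order in the IAO basis, by charge the IAO charge, at B3LYP-D3(BJ)/def2-SVP. On the path, the transition state of the trifluoroacetyl member is late, and the transition state of the ethyl member is central. As for the end of the path in the calculation, the reaction energy in electronic energy between the reactant and the product, each at its lowest located minimum at ωB97M-V/def2-TZVP//B3LYP-D3(BJ)/def2-SVP in the gas phase for the trifluoroacetyl member, -10.4 kcal/mol, is higher than that for the ethyl member, -18.7 kcal/mol.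

Now the bond to ask about: O6-C8, with C8 as the end bonded to C1. Which charge does O6 carry in each member? At the computed saddle points, the charge on O6 at the transition state of the trifluoroacetyl member, -0.43 e, is more positive than that at the transition state of the ethyl member, -0.48 e. And what sits on C8, the atom next to the carbon with the varied group? On that atom, the charge on C8 at the transition state of the ethyl member, 0.26 e, is more negative than that at the transition state of the trifluoroacetyl member, 0.32 e.

Does the charge on O6 at the transition state go with the barrier in this pair?

In this pair the lower barrier in electronic energy above the reactant at its lowest located minimum at ωB97M-V/def2-TZVP//B3LYP-D3(BJ)/def2-SVP in the gas phase goes with the less negative charge on O6 at the transition state.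

Last, the barriers once more. The barrier in electronic energy above the reactant at its lowest located minimum at B3LYP-D3(BJ)/def2-SVP in the gas phase for the ethyl member, 26.1 kcal/mol, is higher than that for the trifluoroacetyl member, 18.9 kcal/mol.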